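`C1(CC2(CN1C)CCN(CC2)C(c1nn2c(C(F)(F)F)cc(cc2[c:4]1[Cl:8])C1CC1)=O)=O.c1(F)cc[c:2]([O-:9])cc1`

Find two bonds in the reaction in front of you, C4-O9 and C4-Cl8: `C1(CC2(CN1C)CCN(CC2)C(c1nn2c(C(F)(F)F)cc(cc2[c:4]1[Cl:8])C1CC1)=O)=O.c1(F)cc[c:2]([O-:9])cc1>>C1C(c2cc3n(nc(C(=O)N4CCC5(CN(C(=O)C5)C)CC4)[c:4]3[O:9][c:2]3ccc(cc3)F)c(c2)C(F)(F)F)C1.[Cl-:8]`. Between the two sides, C4-O9 forms and C4-Cl8 breaks. The step is an attack by an anion at an aromatic carbon that bears a halogen. What can you read off the drawing? The substrate has a five-membered ring fused to a six-membered ring. C4 carries the chlorine and stands next to the ring carbon that holds the amide carbonyl. In the 4-fluorophenoxide, O9 bears the formal negative charge. In the products the chloride bears it, and C4 and C2 are joined through O9.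

Now for the questions. How high is the barrier of this step? In which kind of energy do you quote it? And from which zero do you count it? Keep in mind that every barrier in this lecture belongs to one and the same saddle point.

Let us fix a convention: gas-phase electronic energy is meant, counted from the separated molecules, if nothing else is said. The neural network potential OrbMol v2 provided geometries and energies.

How high, then, is the saddle point? In the calculation this step has a barrier that comes to 6.0 kcal/mol above the isolated molecules, in electronic energy. The path began from one initial conformer.

What comes next, once you leave the bare electronic energy? Free energy, with the low modes treated after Grimme. That treatment counts each vibration as something between a simple oscillator and a free rotor, and the softer the vibration, the closer to the rotor. And the effect on our number? On the scale of free energy (low modes after Grimme, at 298 K and 1 atm), the barrier from the separate molecules is 14.7 kcal/mol higher than in electronic energy. You can now quote a barrier that comes to 20.7 kcal/mol above the separate molecules, in free energy.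

Now the zero. With two partners, you can begin the count at the separated molecules, or at the minimum that the two form with each other. Take that second zero, and this step has a barrier that comes to 29.5 kcal/mol above the complex of both partners, in electronic energy. How far apart do the two zeros lie? Counting from the complex of the two partners instead of the separate molecules adds 23.5 kcal/mol to the electronic barrier. Return to the free energy, and you can quote a barrier that comes to 30.1 kcal/mol above the complex of the two partners, in free energy.

Where does the step lead? The step has a reaction energy that comes to -22.3 kcal/mol from the first minimum to the last, the products lying together as one complex (a count from the complex of the reactants, not from the isolated molecules), in electronic energy. The potential imitates ωB97M-V with def2-TZVPD. The energy of the saddle point was lowered by three tenths of a kcal/mol, a correction fitted to DFT on like steps.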